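What could the forecaster see? It had the drawn structures, the bonds that change, the level and the medium. It had no number of the calculation. How high the barrier stands, how long the changing bonds are at the saddle point and how much of the change has happened there all lay out of its sight.

The step as drawn is `CC[C:6]1=[CH:4][CH2:5][N:9]=[N:2][C@@H:8]1c1ccccc1>>CC/[C:6]([CH:4]=[CH2:5])=[CH:8]/c1ccccc1.[N:9]#[N:2]`. The step drawn here, read from left to right, is a retro-Diels-Alder loss of dinitrogen from a 3,6-dihydropyridazine to a diene.

What do the structures show? The reactant is a six-membered ring with two nitrogens side by side. Going round it one meets C6, C4, C5, N9, N2 and C8. A double bond joins C4 and C6, and another joins N2 and N9. C8 carries the phenyl group, C6 carries the ethyl group, and C5 is a methylene. C5-N9 and C8-N2 break, and the two nitrogens leave as dinitrogen. N2-N9 rises to a triple bond. C5-C4 rises to a double bond, C6-C8 rises to a double bond, and C4-C6 drops to a single bond. The four carbons stay behind as a diene with the phenyl group at one end.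

Where on the path should the transition state lie? The forecaster reasoned that the driving force should be very large, since a cyclic azo unit would give way to dinitrogen and a conjugated diene capped by phenyl. It concluded that so large a driving force should place the transition state early.

How long should the two breaking bonds be there? The forecaster reasoned that the phenyl group should delocalize the developing p character at C8. It expected C8-N2 to be the longer of the two, with the unsubstituted methylene C5 holding C5-N9 back. Both bonds should lie in the range that it thought typical of partly broken carbon-nitrogen bonds.

How high should the barrier be? The forecaster thought that cyclic azo compounds of this dihydro type should lose dinitrogen under mild heating. It expected the conjugation gained and the phenyl group to lower the barrier further.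

Now the energies: energies are given in free energy (low modes after Grimme, 1 M) at ωB97M-V/def2-TZVP//B3LYP-D3(BJ)/def2-SVP in the gas phase, unless something else is named, and a barrier is counted from the reactant at its lowest located minimum. For the whole step the calculation gives a reaction energy of -49.0 kcal/mol in free energy (low modes after Grimme, 1 M) between the separate, relaxed molecules of the two sides at ωB97M-V/def2-TZVP//B3LYP-D3(BJ)/def2-SVP in the gas phase.

The climb to the saddle point comes out as a 12.5 kcal/mol barrier in free energy (low modes after Grimme, 1 M) above the reactant at its lowest located minimum at ωB97M-V/def2-TZVP//B3LYP-D3(BJ)/def2-SVP in the gas phase. The blind forecast of 26.0 kcal/mol for the barrier in free energy (low modes after Grimme, 1 M) above the reactant at its lowest located minimum at ωB97M-V/def2-TZVP//B3LYP-D3(BJ)/def2-SVP in the gas phase was 13.5 kcal/mol too high.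

What happens to the ring on the way up? Along the path the bonds change in one stage.

Take the bond at the methylene end. The optimised structure goes from a C5-N9 distance of 1.50 Å at the reactant end of the path to a C5-N9 distance of 1.74 Å at the transition state. The forecast of 2.05 Å for C5-N9 was 0.31 Å too long.

The bond at the phenyl-bearing carbon comes next. Here the computed path runs from a C8-N2 distance of 1.53 Å at the reactant end of the path to a C8-N2 distance of 1.98 Å at the transition state. The forecast of 2.20 Å for C8-N2 was 0.22 Å too long.

What do the four atoms of the breaking bonds carry? Charges are IAO charges and bond orders are Wiberg bond orders in the IAO basis, at B3LYP-D3(BJ)/def2-SVP. The methylene carbon has a charge of -0.19 e on C5 at the reactant end of the path and a charge of -0.20 e on C5 at the transition state. Its partner across the ring, the phenyl-bearing carbon, has a charge of -0.06 e on C8 at the reactant end of the path and a charge of -0.10 e on C8 at the transition state. The nitrogen bound to that carbon has a charge of -0.10 e on N2 at the reactant end of the path and a charge of -0.08 e on N2 at the transition state. The other nitrogen has a charge of -0.09 e on N9 at the reactant end of the path and a charge of -0.05 e on N9 at the transition state.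

How far have the bonds come at the saddle point? Among the two that break, the bond order of C5-N9 at the transition state, 0.65, is larger than that of C8-N2, 0.49. In the carbon chain the calculation has C5-C4 with a bond order of 1.23 at the transition state, C6-C8 with a bond order of 1.24 and C4-C6 with a bond order of 1.57. The nitrogen pair stands at N2-N9 with a bond order of 2.36. C5-N9 has covered 33% of the way to its product bond order, and C8-N2 has covered 46% of the way to its product bond order. On average the two breaking bonds stand at 40% of their change in bond order. The blind forecast that the transition state would be early holds: the saddle point is early.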